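`C/[N+:7]([O-:5])=[CH:8]/C1CC1.C[C:4]#[C:6]CO>>C[N:7]1[O:5][C:4](C)=[C:6](CO)[C@@H:8]1C1CC1`

`C/[N+:7]([O-:5])=[CH:8]/C1CC1.CO[C:6]#[C:4]C>>CO[C:6]1=[C:4](C)[O:5][N:7](C)[C@H:8]1C1CC1`

The two reactions shown share their class: either one, taken from left to right as drawn, is a 1,3-dipolar cycloaddition of a nitrone to an alkyne.

The hydroxymethyl member and the methoxy member start from one and the same nitrone. Its N7 carries a methyl group and a positive formal charge, O5 carries the negative one, and C8, double-bonded to N7, carries a cyclopropyl ring. The other molecule on the left-hand side is an alkyne with a triple bond between C4 and C6 and a methyl group on C4. In the hydroxymethyl member, C6 of that alkyne carries a hydroxymethyl group; in the methoxy member, it carries a methoxy group. The right-hand side of each reaction is one molecule, built on a five-membered ring of N7, O5, C4, C6 and C8. Two bonds stand there that the left-hand side lacks: C8-C6 and O5-C4. No pair of bonded atoms comes apart. C8-N7, double on the left, is a single bond on the right, and C6-C4, triple on the left, is a double bond on the right. The formal charges on N7 and O5 are gone. The one changed group sits directly on C6, an atom whose bonds change, on both sides of the reaction: hydroxymethyl is attached through its carbon, methoxy through its oxygen.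

Right-hand side less left-hand side, taken between the separate, relaxed molecules of the two sides: that is either member's reaction energy; a difference of 1.0 kcal/mol or less is too close to call; above that, the lower reaction energy is the more negative or less positive one; reactants and products keep the structures optimised at B3LYP-D3(BJ)/def2-SVP, at whichever level their energy is computed; the four reaction energies are electronic energies, computed for the gas phase.

The reaction energies at B3LYP-D3(BJ)/def2-SVP are -51.2 kcal/mol (the hydroxymethyl member) and -52.7 kcal/mol (the methoxy member): the methoxy member is lower in reaction energy by 1.5 kcal/mol.

For the reaction energy at ωB97M-V/def2-TZVP the calculation returns -51.5 kcal/mol for the hydroxymethyl member and -54.7 kcal/mol for the methoxy member; the methoxy member's reaction energy is the lower of the two, by 3.2 kcal/mol.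

The difference, the methoxy member's reaction energy less the hydroxymethyl member's, is itself a reaction energy: that of a formal exchange, the methoxy member's reaction run forwards and the hydroxymethyl member's run backwards.

The shifts from B3LYP-D3(BJ)/def2-SVP to ωB97M-V/def2-TZVP are -0.3 kcal/mol (the hydroxymethyl member) and -2.0 kcal/mol (the methoxy member); the difference was -1.5 kcal/mol and becomes -3.2 kcal/mol: a change of 1.7 kcal/mol.

In this class, where 474 pairs of 451 reactions are counted, this change of level shifts a reaction energy by 1.0 kcal/mol and the difference within a pair by 0.7 kcal/mol, median sizes; in eight pairs out of ten the difference changes by at most 1.9 kcal/mol; a lower member can be named at B3LYP-D3(BJ)/def2-SVP in 310 pairs: at ωB97M-V/def2-TZVP the same member is lower in 280, the other in 1, and the call is too close in 29; the pairs counted for the class include this pair.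

For a pair of the class that was not counted, no correction is applied: the difference at B3LYP-D3(BJ)/def2-SVP is taken over at ωB97M-V/def2-TZVP, and eight times out of ten that misses by 1.9 kcal/mol or less; the lower member stays the lower in 280 of 310 pairs that can be ranked; single reaction energies are shifted more, but less than twice as much: 1.0 kcal/mol against 0.7 kcal/mol in the median; whether either level is right in itself, these counts do not say.

In this pair the difference changes by 1.7 kcal/mol, within the rule's 1.9 kcal/mol; and the methoxy member keeps the lower reaction energy from B3LYP-D3(BJ)/def2-SVP to ωB97M-V/def2-TZVP.

How often such an estimate holds was counted on some computed cases of the class; for further cases it may hold less often.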